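`CC(=O)c1cc[n:2]cc1.CCC[CH2:7][Br:9]`

The reacting nitrogen N2 is an atom of a six-membered ring and carries no substituent of its own. Its two ring neighbours are unsubstituted ring carbons, and an acetyl group stands on the ring carbon opposite N2. In the other partner, C7 is a methylene end: it bears Br9, two hydrogens and a propyl chain. The reaction as drawn is `CC(=O)c1cc[n:2]cc1.CCC[CH2:7][Br:9]>>CCC[CH2:7][n+:2]1ccc(C(C)=O)cc1.[Br-:9]`. As drawn, from left to right, this step is a Menshutkin-type alkylation of an azine or azole at nitrogen by an alkyl halide. N2-C7 forms and C7-Br9 breaks, so the ring nitrogen ends up with a butyl group and a positive charge, and Br9 leaves as bromide.

From these structures the forecaster reasoned that the two bond changes would be coupled through a single transition state. It expected no intermediate and a path in one stage. The forecaster argued that the acetyl group would make the lone pair on N2 less available. The barrier should be raised by that weakening of the nucleophile. The forecaster expected a barrier typical of a deactivated ring nitrogen and a primary bromide. A weakened nucleophile should shift the transition state past the midpoint, and the forecaster judged it late. It reasoned that the carbon-bromine bond would be well stretched while the nitrogen-carbon bond would still be long. The forecaster expected C7-Br9 to change earlier than N2-C7.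

Energies and bond orders come next, and their terms need fixing. Unless something else is named, barriers are counted from the complex of the two partners and given in electronic energy, in a conductor-like polarizable continuum model of acetonitrile, at B3LYP-D3(BJ)/ma-def2-SVP (with p functions on hydrogen); the geometries were optimised in that medium too. The bond orders are of Wiberg's kind, in the IAO basis and the charges are IAO charges.

The atoms to watch are N2, C7 and Br9. At 1% of the stretch of the path in which the bonds change, the electronic energy at B3LYP-D3(BJ)/ma-def2-SVP (with p functions on hydrogen) in a conductor-like polarizable continuum model of acetonitrile is 9.2 kcal/mol above the complex of the two partners, with N2-C7 at 2.65 Å (bond order 0.04), C7-Br9 at 2.08 Å (0.88).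

Where does the transition state lie? The transition state is reached at 42% of the stretch of the path in which the bonds change.

How high does it stand? The calculation returns a 21.2 kcal/mol barrier at ωB97M-V/def2-TZVP//B3LYP-D3(BJ)/ma-def2-SVP (with p functions on hydrogen) in a conductor-like polarizable continuum model of acetonitrile, in electronic energy, above the complex of the two partners. Beside it stands a 16.9 kcal/mol barrier at B3LYP-D3(BJ)/ma-def2-SVP (with p functions on hydrogen) in a conductor-like polarizable continuum model of acetonitrile, in electronic energy, above the complex of the two partners. The blind forecast of 23.0 kcal/mol for the barrier in electronic energy above the complex of the two partners at B3LYP-D3(BJ)/ma-def2-SVP (with p functions on hydrogen) in a conductor-like polarizable continuum model of acetonitrile turned out 6.1 kcal/mol too high.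

How far have N2-C7 and C7-Br9 come at that point? The blind forecast that the transition state would be late does not hold: early or late is judged here by the bond orders: on average the two forming and breaking bonds have come 39% of their way at the transition state (early under 40%, late over 60%), which makes it early; the place on the way, in per cent of the stretch, is a second measure.

Do N2-C7 and C7-Br9 change together or one after the other? The blind forecast that C7-Br9 would change before N2-C7 along the path has the numbers leaning in its favour: they put C7-Br9 ahead, though not by enough on every measure for a firm call. N2-C7 is half changed at 59% of the stretch of the path in which the bonds change, and C7-Br9 is half changed at 43% of that stretch.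

Does the path have one stage or more? The blind forecast that the path would run in one stage holds: the path has a single stage.

Beyond the saddle point, the atoms to look at are again N2, C7 and Br9. At 76% of the stretch of the path in which the bonds change, the electronic energy at B3LYP-D3(BJ)/ma-def2-SVP (with p functions on hydrogen) in a conductor-like polarizable continuum model of acetonitrile is 6.6 kcal/mol above the complex of the two partners, with N2-C7 at 1.87 Å (bond order 0.67), C7-Br9 at 2.83 Å (0.11). The point at 76% of that stretch is not the path's end: its energy stands 27.3 kcal/mol above the minimum at the product end of the path. The whole step comes out with a reaction energy of -20.7 kcal/mol at B3LYP-D3(BJ)/ma-def2-SVP (with p functions on hydrogen) in a conductor-like polarizable continuum model of acetonitrile, in electronic energy, between the minima at the two ends of the path.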